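The bonds to be made and broken are read off the labels of the reaction `CC(C)C[C:7]1=[CH:1][CH2:5][S:4](=O)(=O)[CH2:2][CH:8]=[CH:10]1>>CC(C)C/[C:7]([CH:1]=[CH2:5])=[CH:10]/[CH:8]=[CH2:2].O=[S:4]=O`: C5-S4 and C2-S4 break.

The step drawn here, read from left to right, is a cheletropic loss of sulfur dioxide from a 2,7-dihydrothiepine 1,1-dioxide to a hexa-1,3,5-triene whose middle double bond is cis along the chain.

The left side is one molecule, a seven-membered ring of six carbons and S4, in which S4 carries two oxygens and stands between the methylene carbons C5 and C2. The right side holds two molecules: the open-chain triene, its carbons running C5, C1, C7, C10, C8, C2, and sulfur dioxide, which is S4 with its two oxygens. No new connection appears among the carbons, and no bond forms between atoms that are apart on the left side. What is new on the product side lies in three existing links: C5-C1, C7-C10 and C8-C2 each rise to a double bond, while C1-C7 and C10-C8 each drop to a single bond. C5 and C2 become the two methylene ends of the triene. C1, C10 and C8 each carry one hydrogen, and C7 bears the isobutyl group, which in the triene stands on the middle double bond. C5 is two bonds from C7 and C2 is three, so C5-S4 and C2-S4 are different bonds in this molecule.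

The class is one in which one molecule becomes two; a reaction energy here is the product side's energy less the reactant side's, taken between the separate, relaxed molecules of the two sides; the level is B3LYP-D3(BJ)/def2-SVP in the gas phase, for geometries and harmonic frequencies too; 298.15 K, every species an ideal gas at 1 atm. The correction of this step is -17.9 kcal/mol: its reaction energy is 12.9 kcal/mol in electronic energy and -5.0 kcal/mol in free energy. The entropy term alone comes to -15.0 kcal/mol: two molecules move and turn freely where one did, and what was vibration is now free motion; the remaining -2.9 kcal/mol of the correction comes from zero-point energy and thermal enthalpy. Leaving the class aside and counting all 8,144 computed steps in which one molecule becomes two, none larger than 24 non-hydrogen atoms, the median correction is -15.1 kcal/mol, four in five from -17.1 kcal/mol to -13.3 kcal/mol; for a step whose class is not counted, that gives: electronic reaction energy less 15.1 kcal/mol, margin 2.0 kcal/mol. That margin comes from the steps counted, most of which lose a small molecule, and does not hold for every class: many steps that split a molecule take off about 18 kcal/mol. In this class by itself 137 steps are counted: a median correction of -18.0 kcal/mol, with four in five from -18.7 kcal/mol to -17.6 kcal/mol; this step's own correction lies inside that range. For a further step of the class: take 18.0 kcal/mol off its electronic reaction energy to obtain the one in free energy; margin 0.7 kcal/mol (how far that range reaches from its median); both margins are on the correction between the two kinds of energy, neither on the level's own error. For this step the coarser estimate is -2.2 kcal/mol, the computed value -5.0 kcal/mol: 2.8 kcal/mol away, outside the coarser rule's margin of 2.0 kcal/mol. The class's rule, worked likewise: 12.9 kcal/mol less 18.0 kcal/mol gives -5.1 kcal/mol, 0.1 kcal/mol from the computed -5.0 kcal/mol, inside the class's margin of 0.7 kcal/mol; of the two the class's rule lands nearer. With the geometries unchanged, a better level, ωB97M-V/def2-TZVP, gives this step an electronic reaction energy of +20.7 kcal/mol. In free energy that makes +2.8 kcal/mol, which is uphill, not downhill.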